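`[CH:8]#[CH:5].C1CC([S:2][OH:3])C1>>C1CC([S@:2]([CH:5]=[CH2:8])=[O:3])C1`

`[CH:8]#[CH:5].C[S:2][OH:3]>>C[S@:2]([CH:5]=[CH2:8])=[O:3]`

Taken from left to right as drawn, the one reaction is a syn addition of a sulfenic acid to an alkyne over five centres, giving the vinyl sulfoxide and so is the other.

The single change between the two structures is the group on S2: a cyclobutyl group in the cyclobutyl member, a methyl group in the methyl member. The left-hand side of each reaction holds two molecules: the alkyne, with C5 and C8 joined by a triple bond, and the sulfenic acid, in which S2 is bonded to O3 and O3 to H3. The right-hand side of each holds one molecule, the vinyl sulfoxide, with S2 bonded to O3 and to the vinyl carbon C5. In both members the C5-S2 and C8-H3 bonds form and the O3-H3 bond breaks. C8-C5 is a triple bond on the left-hand side and a double bond on the right-hand side; the sulfur-oxygen bond is drawn single on the left-hand side and double on the right-hand side. On both sides the varied group stands directly on S2, an atom whose bonds change.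

The reaction energies compared come from the single level B3LYP-D3(BJ)/def2-SVP, for the gas phase; right-hand side less left-hand side, taken between the separate, relaxed molecules of the two sides: that is either member's reaction energy; structures are not part of the comparison: reactants and products are those of B3LYP-D3(BJ)/def2-SVP, and so are the harmonic frequencies; two reaction energies within 1.0 kcal/mol of each other are too close to call; otherwise the more negative one is named as the lower; in the free energies the temperature is 298.15 K and each molecule is an ideal gas at 1 atm; two molecules end as one in both reactions: translation and rotation are given up for vibration, a loss of entropy that the free energy counts and the electronic energy does not.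

For the reaction energy in electronic energy the calculation returns -29.4 kcal/mol for the cyclobutyl member and -27.7 kcal/mol for the methyl member: the cyclobutyl member is lower in reaction energy by 1.7 kcal/mol.

The cyclobutyl member has a reaction energy of -16.2 kcal/mol in free energy, the methyl member one of -14.6 kcal/mol: the cyclobutyl member is lower in reaction energy by 1.6 kcal/mol.

The difference, the methyl member's reaction energy less the cyclobutyl member's, is what a formal exchange would cost or give: the methyl member's reaction forwards together with the cyclobutyl member's backwards.

From electronic energy to free energy, +13.2 kcal/mol is the shift of the cyclobutyl member's reaction energy and +13.1 kcal/mol that of the methyl member's; the difference between the two changes by 0.1 kcal/mol, from +1.7 kcal/mol to +1.6 kcal/mol.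

For 217 pairs from 172 reactions of the class, this change of the kind of energy shifts a reaction energy by 14.9 kcal/mol and the difference within a pair by 0.4 kcal/mol, median sizes; in eight pairs out of ten the difference changes by at most 0.8 kcal/mol; for the 144 pairs that can be ranked in electronic energy, the ranking in free energy is the same in 135, reversed in none and too close to call in 9; this pair is part of that count.

For a pair of the class that was not counted, no correction is applied: the difference in electronic energy is taken over in free energy, and eight times out of ten that misses by 0.8 kcal/mol or less; the lower member stays the lower in 135 of 144 pairs that can be ranked; single reaction energies are shifted at least twice as much, 14.9 kcal/mol against 0.4 kcal/mol in the median; the 0.8 kcal/mol reflects how the differences scatter, not how accurate the harmonic treatment is.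

Carried over unchanged, this pair's difference would be off by 0.1 kcal/mol, within the 0.8 kcal/mol allowed; the ranking is the same both times: the cyclobutyl member lies lower in electronic energy and in free energy.

How often such an estimate holds was counted on some computed cases of the class; for further cases it may hold less often.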